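I read the drawing before anything else. The first molecule is `[CH:4]#[N+:2][NH-:8]`. C4 carries one hydrogen and is tied to N2 by a triple bond. N2 stands in the middle with a formal positive charge. N8 carries one hydrogen and the formal negative charge. The second molecule is `C[C:6]#[C:7]c1ccoc1`. C6 bears the methyl group, C7 bears the furyl ring, and a triple bond joins C6 to C7. Three atoms from one molecule and two from the other make five, so a ring of five atoms can close. The two ends of each molecule differ, and I count two ways to join them.

I take path 1: `[CH:4]#[N+:2][NH-:8].C[C:6]#[C:7]c1ccoc1>>C[c:6]1[cH:4][n:2][nH:8][c:7]1-c1ccoc1`. Here C4 bonds to C6 and N8 bonds to C7. The product is `C[c:6]1[cH:4][n:2][nH:8][c:7]1-c1ccoc1`, with the furyl ring on the carbon next to N8 and the methyl group on the carbon next to C4.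

Now path 2: `[CH:4]#[N+:2][NH-:8].C[C:6]#[C:7]c1ccoc1>>C[c:6]1[nH:8][n:2][cH:4][c:7]1-c1ccoc1`. Here C4 bonds to C7 and N8 bonds to C6. The product is `C[c:6]1[nH:8][n:2][cH:4][c:7]1-c1ccoc1`, with the methyl group on the carbon next to N8 and the furyl ring on the carbon next to C4. The same two molecules and the same count of new bonds appear on both sides of the fork. Only the pairing of the ends differs.

What would one expect from the structures alone? The forecaster reasoned that C4 would act as the nucleophilic end. It reasoned that the furyl ring would place the larger vacant-orbital coefficient on C6. The forecaster reasoned that the furyl ring would also delocalize developing negative charge at C7. It judged that path 1 would suit both partners and that path 2 would run against the orbital match. The forecaster expected that path 1 would have the lower barrier.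

Energies are given in electronic energy at ωB97M-V/def2-TZVP//B3LYP-D3(BJ)/def2-SVP in the gas phase and a barrier is counted from the separated molecules, unless something else is named. The blind forecast that path 1 would have the lower barrier does not hold: the barrier in electronic energy above the separated molecules at ωB97M-V/def2-TZVP//B3LYP-D3(BJ)/def2-SVP in the gas phase on path 2, 11.6 kcal/mol, and that on path 1, 11.6 kcal/mol, are about the same.

I want the geometry at each saddle point next. In both transition states the reacting atoms form a ring of five atoms. I start with path 1. The optimised structure has C4-C6 at 2.30 Å and N8-C7 at 2.47 Å at the transition state of path 1. Lengths are one measure, and I want a second. By bond order is meant the Wiberg bond order in the IAO basis, at B3LYP-D3(BJ)/def2-SVP. C4-C6 has made 18% of its change in bond order at the transition state of path 1, and N8-C7 has made 14% of its change in bond order. I note the balance between the two new bonds: at the transition state of path 1, C4-C6 and N8-C7 are about equally far along.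

I ask the same questions of path 2. Its saddle point has C4-C7 at 2.31 Å and N8-C6 at 2.42 Å at the transition state of path 2. C4-C7 has made 18% of its change in bond order, and N8-C6 has made 15% of its change in bond order. For the balance here, at the transition state of path 2, C4-C7 and N8-C6 are about equally far along.

Where do these saddle points stand along their paths? The transition state is early in both paths.

I return to the common zero and set the two heights side by side. The barrier in electronic energy above the separated molecules at ωB97M-V/def2-TZVP//B3LYP-D3(BJ)/def2-SVP in the gas phase of path 1 and that of path 2 lie 0.0 kcal/mol apart, which counts as about the same. I commit to that and write it down: path 2 and path 1 lie too close to name a winner.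

What about the far end of each path, the two products? The reaction energy in electronic energy between the separate, relaxed molecules of the two sides at ωB97M-V/def2-TZVP//B3LYP-D3(BJ)/def2-SVP in the gas phase on path 2, -108.8 kcal/mol, and that on path 1, -107.9 kcal/mol, are about the same.

One check remains on the barriers themselves. The barrier in electronic energy above the separated molecules at B3LYP-D3(BJ)/def2-SVP in the gas phase on path 2, 9.0 kcal/mol, and that on path 1, 8.4 kcal/mol, are about the same.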